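What do the drawn structures alone say? In `C/[CH:7]=[CH:2]\N` the double bond C2-C7 has an amino group on C2 and a methyl group on C7. In `O[CH2:4][CH3:8]` the hydroxyl group sits on C4, which also holds H4; the neighbouring carbon C8 holds H8. On the product side stand `O[CH:4]=[CH2:8]` and `C[CH2:7][CH2:2]N`.

Which bonds have to change? C4-H4 breaks and C8-H8 breaks. H4-C7 forms and H8-C2 forms. C4-C8 rises to a double bond, and C2-C7 drops to a single bond. Two hydrogen atoms pass from the alcohol to the alkene carbons in the same step. At the saddle point the reacting atoms form a ring of six atoms: C4, H4, C7, C2, H8 and C8. The saddle point and the minima on both sides were optimised at B3LYP-D3(BJ)/def2-SVP in the gas phase; every other level named below is a single point on those structures.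

What has to be fixed before any height is quoted? The convention: energies are given in electronic energy at B3LYP-D3(BJ)/def2-SVP in the gas phase, unless something else is named, and a barrier is counted from the separated molecules.

How high is the saddle point at the level that found it? The optimisation yields a barrier of 45.7 kcal/mol in electronic energy above the separated molecules at B3LYP-D3(BJ)/def2-SVP in the gas phase. What does the same step cost once the dispersion term is left out? The single points come to a barrier of 52.9 kcal/mol in electronic energy above the separated molecules at B3LYP/def2-SVP//B3LYP-D3(BJ)/def2-SVP in the gas phase. And at the third level? There the answer is a barrier of 56.1 kcal/mol in electronic energy above the separated molecules at M06-2X/def2-TZVP//B3LYP-D3(BJ)/def2-SVP in the gas phase.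

Where does the product side lie against the starting side? The geometry's own level gives a reaction energy of 2.9 kcal/mol in electronic energy between the separate, relaxed molecules of the two sides at B3LYP-D3(BJ)/def2-SVP in the gas phase. The next level has a reaction energy of 3.2 kcal/mol in electronic energy between the separate, relaxed molecules of the two sides at B3LYP/def2-SVP//B3LYP-D3(BJ)/def2-SVP in the gas phase. The third level reports a reaction energy of 2.5 kcal/mol in electronic energy between the separate, relaxed molecules of the two sides at M06-2X/def2-TZVP//B3LYP-D3(BJ)/def2-SVP in the gas phase.

How much of the barrier hangs on the dispersion term? For this saddle point, at B3LYP-D3(BJ)/def2-SVP, in electronic energy, the D3(BJ) dispersion term lowers the barrier, counted from the separated molecules, by 7.2 kcal/mol. What does the change to the third level do to the number? Here, in electronic energy in the gas phase, the change from B3LYP-D3(BJ)/def2-SVP to M06-2X/def2-TZVP//B3LYP-D3(BJ)/def2-SVP raises the barrier, counted from the separated molecules, by 10.4 kcal/mol.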